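The question is how high the barrier of the step below stands and what its transition state looks like. The forecaster could see the structures, the bonds that change, the level of theory and the medium, and it could see no number from the calculation. The step as drawn is `CC(C)[C:1]#[N+:3][O-:7].CS[C:5]#[CH:4]>>CS[c:5]1[o:7][n:3][c:1](C(C)C)[cH:4]1`. As drawn, from left to right, this step is a 1,3-dipolar cycloaddition of a nitrile oxide to an alkyne. Partner A is `CC(C)[C:1]#[N+:3][O-:7]`, which bears C1, N3 and O7, and partner B is `[CH:4]#[C:5]SC`, which bears C4 and C5.

Partner A carries a formal positive charge on N3 and a formal negative charge on O7, and C1 bears the isopropyl group. In partner B, C4 bears one hydrogen and C5 bears the sulfur, which in turn bears a methyl group. Two bonds form, C1-C4 and O7-C5, and the ring of the product holds five atoms: C1, N3, O7, C5 and C4. In that ring the isopropyl group stays on C1, the methylthio group stays on C5, and C4 keeps its hydrogen.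

From these structures the forecaster reasoned that C1-C4 would be the shorter forming bond at the transition state. It expected O7-C5 to be noticeably longer, because the oxygen end of the dipole should be the less reactive end and because it mistook C5 for the more electron-rich centre, though π donation from the sulfur makes C4 the nucleophilic carbon of the alkyne. The forecaster expected an early transition state, because an isoxazole ring should form from two triple bonds with a strong release of energy. It also reasoned that the forming bonds should still be long against their final lengths. It expected the methylthio group to lower the barrier against a plain alkyne, since sulfur should act as a donor. The forecaster assumed that the isopropyl group would raise the barrier slightly.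

Now the calculation, beginning with the geometry of the saddle point. The optimised structure has a single imaginary frequency of 409i cm-1. Along the path the bonds change in one stage.

At the carbon end of the dipole, the structure shows a C1-C4 distance of 2.10 Å at the transition state, beside a C1-C4 distance of 1.43 Å at the product end of the path. The blind forecast of 2.20 Å for C1-C4 at the transition state proved 0.10 Å too long, which counts as a hit. On the oxygen side, the saddle point has an O7-C5 distance of 2.82 Å, beside an O7-C5 distance of 1.34 Å at the product end of the path. The blind forecast of 2.45 Å for O7-C5 at the transition state proved 0.37 Å too short.

The next matter is the electronic side of the same structure. By bond order is meant the Wiberg bond order in the IAO basis, by charge the IAO charge, at B3LYP-D3(BJ)/def2-SVP. The two new contacts carry a bond order of 0.31 for C1-C4 at the transition state and a bond order of 0.13 for O7-C5. The bonds already present in the partners stand at a bond order of 1.40 for N3-O7, a bond order of 2.11 for C1-N3 and a bond order of 2.49 for C4-C5. Put as progress along the path, C1-C4 stands at 25% of its change in bond order, and O7-C5 stands at 12% of its change in bond order. The pair shows a synchronicity of 0.63 at the transition state. The two forming bonds have made 18% of their change in bond order on average at the transition state. The blind forecast that the transition state would be early holds: this is an early transition state.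

The energies come last. Energies are given in electronic energy with zero-point energy at ωB97M-V/def2-TZVP//B3LYP-D3(BJ)/def2-SVP in the gas phase and a barrier is counted from the separated molecules, unless something else is named. Over the whole step the calculation gives a -79.8 kcal/mol reaction energy at ωB97M-V/def2-TZVP//B3LYP-D3(BJ)/def2-SVP in the gas phase, in electronic energy with zero-point energy, between the separate, relaxed molecules of the two sides. The climb to the saddle point can be split into a cost paid by each partner and a return from their contact. The 13.0 kcal/mol of electronic energy to distort partner A, the 6.1 kcal/mol of electronic energy to distort partner B and the electronic interaction energy of -11.2 kcal/mol between them add up to the barrier of 7.9 kcal/mol in electronic energy above the separated molecules at B3LYP-D3(BJ)/def2-SVP in the gas phase. Between the two costs, the electronic distortion energy of partner B at B3LYP-D3(BJ)/def2-SVP in the gas phase, 6.1 kcal/mol, is smaller than that of partner A, 13.0 kcal/mol. The figure that answers the question is a barrier of 15.1 kcal/mol at ωB97M-V/def2-TZVP//B3LYP-D3(BJ)/def2-SVP in the gas phase, in electronic energy with zero-point energy, above the separated molecules. The blind forecast of 12.0 kcal/mol for the barrier in electronic energy with zero-point energy above the separated molecules at ωB97M-V/def2-TZVP//B3LYP-D3(BJ)/def2-SVP in the gas phase proved 3.1 kcal/mol too low.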